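Take the reaction as drawn: `C[CH:4]=[CH2:6].[H]/N=[C:5](\N)[N:9](C)C>>[H]/N=[C:5](\N)[CH2:6][CH:4](C)[N:9](C)C`. What sits on the reacting atoms? You can read that straight off the structures. In the alkene, C4 carries a methyl group and is double-bonded to C6, a methylene end. In its partner, C5 carries three nitrogens: a doubly bonded nitrogen with its hydrogen, an amino group, and N9, which bears two methyl groups.

Now read across to the product. C5 has kept its other two nitrogens and holds C6 in place of N9, while N9 stands on C4, beside the methyl group. So C5-C6 forms, N9-C4 forms, N9-C5 breaks, and C4-C6 drops to a single bond. At the saddle point of this step, the reacting atoms form a ring of four atoms: C4, C6, C5 and N9.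

The saddle point and the minima on both sides were optimised at B3LYP-D3(BJ)/def2-SVP, and every other level you meet here is a single point on those geometries. What is open? How high is this saddle point, and how far does the number differ from level to level?

What follows is electronic energy at B3LYP-D3(BJ)/def2-SVP in the gas phase wherever nothing else is named, with each barrier counted from the separated molecules. We start where the geometry was found, and the calculation gives a barrier of 57.4 kcal/mol in electronic energy above the separated molecules at B3LYP-D3(BJ)/def2-SVP in the gas phase.

What does the next level give? Single points on those geometries yield a barrier of 66.9 kcal/mol in electronic energy above the separated molecules at B3LYP/def2-SVP//B3LYP-D3(BJ)/def2-SVP in the gas phase. Set against B3LYP-D3(BJ)/def2-SVP, B3LYP/def2-SVP//B3LYP-D3(BJ)/def2-SVP raises the barrier, counted from the separated molecules, by 9.5 kcal/mol, both in electronic energy in the gas phase.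

Now change both functional and basis set, and you arrive at a barrier of 60.5 kcal/mol in electronic energy above the separated molecules at ωB97M-V/def2-TZVP//B3LYP-D3(BJ)/def2-SVP in the gas phase. Set against B3LYP-D3(BJ)/def2-SVP, ωB97M-V/def2-TZVP//B3LYP-D3(BJ)/def2-SVP raises the barrier, counted from the separated molecules, by 3.1 kcal/mol, both in electronic energy in the gas phase.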